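Draw the two alkenes side by side, `C[C:3](C)=[CH:8]c1cccnc1` and `C[C:3](C)=[CH:8]c1ncco1`. In each, C3 carries two methyl groups and is double-bonded to C8, which carries one hydrogen and a heteroaryl ring. The partner in both reactions is `[CH:2]#[N+:6][S-:5]`, a three-atom chain with C2 at one end, N6 in the middle and S5 at the other end. C2 bonds to C8, and S5 bonds to C3. The product of the 3-pyridyl member, `C[C:3]1(C)[S:5][N:6]=[CH:2][C@@H:8]1c1cccnc1`, holds a new five-membered ring. The one change is the ring on C8: 3-pyridyl in one member, oxazol-2-yl in the other. That ring sits directly on an atom that gains a bond.

The forecaster reasoned that the dipole would want an alkene with its acceptor orbital pulled down. It thought a 3-pyridyl ring would be a weak acceptor with its nitrogen meta to the attachment point. The forecaster expected the oxazol-2-yl ring to be the stronger acceptor, with its nitrogen conjugated directly with the alkene. It also thought the slimmer five-membered ring should leave the incoming C2 more room. The forecaster concluded that the oxazol-2-yl member would have the lower barrier, and it guessed the gap between the two.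

The level is ωB97M-V/def2-TZVP//B3LYP-D3(BJ)/def2-SVP in the gas phase and the energies are given in electronic energy, unless something else is named; a barrier is counted from the separated molecules. The blind forecast that the oxazol-2-yl member would have the lower barrier does not hold: the barrier in electronic energy above the separated molecules at ωB97M-V/def2-TZVP//B3LYP-D3(BJ)/def2-SVP in the gas phase for the 3-pyridyl member, 10.0 kcal/mol, is lower than that for the oxazol-2-yl member, 11.1 kcal/mol. As for the gap, the blind forecast of 1.5 kcal/mol for the gap by which the oxazol-2-yl member would lie below the other, both barriers taken in electronic energy above the separated molecules at ωB97M-V/def2-TZVP//B3LYP-D3(BJ)/def2-SVP in the gas phase, came out 2.6 kcal/mol too large. With the oxazol-2-yl group swapped for 3-pyridyl on C8, the barrier in electronic energy above the separated molecules at ωB97M-V/def2-TZVP//B3LYP-D3(BJ)/def2-SVP in the gas phase of the 3-pyridyl member lies 1.1 kcal/mol below that of the oxazol-2-yl member.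

Now the transition states. Bond orders are Wiberg bond orders in the IAO basis, at B3LYP-D3(BJ)/def2-SVP. The transition state is early in both members. The changed group sits on C8, and C2-C8 is the bond that forms there. The optimised oxazol-2-yl structure has C2-C8 at 2.20 Å and S5-C3 at 2.77 Å at the transition state of the oxazol-2-yl member, and C2-C8 and S5-C3 are about equally far along at the transition state of the oxazol-2-yl member. The two members are about the same in the C2-C8 distance, the share of its change in bond order that C2-C8 has made and the share of its change in bond order that S5-C3 has made, all at the transition state.

The other new bond joins S5 to C3, the carbon with the two methyl groups. At that end of the alkene, S5-C3 at the transition state of the 3-pyridyl member, 2.86 Å, is longer than that bond at the transition state of the oxazol-2-yl member, 2.77 Å.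

Next, the end of the step: the reaction energy in electronic energy between the separate, relaxed molecules of the two sides at ωB97M-V/def2-TZVP//B3LYP-D3(BJ)/def2-SVP in the gas phase for the 3-pyridyl member, -51.8 kcal/mol, is lower than that for the oxazol-2-yl member, -49.1 kcal/mol. The method used for the structures supplies a second pair of barriers: the barrier in electronic energy above the separated molecules at B3LYP-D3(BJ)/def2-SVP in the gas phase for the 3-pyridyl member, 5.2 kcal/mol, is lower than that for the oxazol-2-yl member, 7.1 kcal/mol.

Does the S5-C3 distance at the transition state go along with the barrier in this pair?

In this pair the lower barrier in electronic energy above the separated molecules at ωB97M-V/def2-TZVP//B3LYP-D3(BJ)/def2-SVP in the gas phase goes with the longer S5-C3 distance at the transition state.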